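`C[C:6]1(C)[O:4][CH:1]=[C:7]1c1cccc(Cl)c1>>C[C:6](C)=[C:7](c1cccc(Cl)c1)[CH:1]=[O:4]`

`CCC(=O)[C:7]1=[CH:1][O:4][C:6]1(C)C>>CCC(=O)[C:7]([CH:1]=[O:4])=[C:6](C)C`

The two reactions drawn here belong to one class: read from left to right, each is a four-electron ring opening of a 2H-oxete.

The single change between the two structures is the group on C7: an aryl ring bearing chlorine meta to its point of attachment in the 3-chlorophenyl member, and a three-carbon acyl chain joined through its carbonyl carbon in the propanoyl member. Everything else is shared. Each reactant is a four-membered ring of O4, C1, C7 and C6, with a double bond between C1 and C7. C1 carries one hydrogen and is bonded to O4; C6 carries two methyl groups and closes the ring between O4 and C7. In both members O4-C6 breaks, and the ring opens at that bond. O4-C1 rises to a double bond, C7-C6 rises to a double bond, and C1-C7 drops to a single bond. The varied group stands directly on C7, a reacting atom bonded to C6, which is one end of the breaking bond. Each product is an open-chain aldehyde: C1 is the aldehyde carbon, attached to C7, and C7 is doubly bonded to C6, which keeps its two methyl groups. The varied group stays on C7 in each product.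

Electronic energy and the gas phase hold for every barrier here; the geometries come from B3LYP-D3(BJ)/def2-SVP for both levels; gaps of 1.0 kcal/mol or less are left uncalled; for either member a barrier is the height above the reactant at its lowest located minimum. The 3-chlorophenyl member's barrier stands at 25.2 kcal/mol and the propanoyl member's at 20.7 kcal/mol at B3LYP/def2-SVP, a gap of 4.5 kcal/mol with the propanoyl member as the lower. At B3LYP-D3(BJ)/def2-SVP one finds a barrier of 24.3 kcal/mol for the 3-chlorophenyl member and of 19.7 kcal/mol for the propanoyl member; between the two lies a gap of 4.6 kcal/mol, the propanoyl member being the lower. The 3-chlorophenyl member's barrier moves by -0.9 kcal/mol from B3LYP/def2-SVP to B3LYP-D3(BJ)/def2-SVP, the propanoyl member's by -1.0 kcal/mol: the gap (the propanoyl member's barrier less the 3-chlorophenyl member's) goes from -4.5 kcal/mol to -4.6 kcal/mol and so moves by 0.1 kcal/mol. Taking the counted pairs of the class together, 368 pairs of 264 reactions, a gap moves by 0.2 kcal/mol in the median where a barrier moves by 0.5 kcal/mol (sizes alone), and by 0.4 kcal/mol or less in eight pairs of ten; among the 294 pairs with a called gap at B3LYP/def2-SVP the order is the same at B3LYP-D3(BJ)/def2-SVP for 290, the other way round for none and too close to call for 4; this pair is one of those counted. Where a further pair of the class comes in, the gap at B3LYP/def2-SVP stands for the gap at B3LYP-D3(BJ)/def2-SVP, give or take 0.4 kcal/mol in eight cases of ten; a barrier by itself moves by 0.5 kcal/mol in the median, at least twice as far as a gap (0.2 kcal/mol); what is counted is how the change of level carries through a pair, not the error of either level. This pair's own move of the gap, 0.1 kcal/mol, lies within the 0.4 kcal/mol of eight in ten; the pair's order holds: the propanoyl member has the lower barrier at B3LYP/def2-SVP and at B3LYP-D3(BJ)/def2-SVP.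

How often such an estimate holds was counted on some computed cases of the class; for further cases it may hold less often.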